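Begin with what the forecaster could see, and what it could not. It had the two structures, the bonds that change, the level, the medium and the question, and it had no number of the calculation. You start from the same place, with the reaction as drawn: `CC(C)/[CH:2]=[S+:5]/[O-:3].C/[CH:1]=[CH:6]\c1ccoc1>>CC(C)[C@@H:2]1[S:5][O:3][C@@H:1](C)[C@H:6]1c1ccoc1`.

As drawn, from left to right, this step is a 1,3-dipolar cycloaddition of a sulfine (a thiocarbonyl oxide) to an alkene.

Who is who? Partner A is `CC(C)/[CH:2]=[S+:5]/[O-:3]`, which bears C2, O3 and S5, and partner B is `C/[CH:1]=[CH:6]\c1ccoc1`, which bears C1 and C6. Now read the labels. C2 carries the isopropyl group and is joined to S5, and S5 is joined to O3. On the other side, C6 carries the furan ring and C1 carries the methyl group, and these two carbons are joined by the double bond. Two bonds form, C2-C6 and O3-C1, so a ring closes that holds C2, S5, O3, C1 and C6. That ring has five atoms.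

What can you reason from this alone? The forecaster reasoned that the barrier would be set by lost conjugation in both partners and by closed-shell repulsion. It argued that growing orbital overlap would offset these costs. The forecaster judged C2 to be the electrophilic end of the dipole. It reasoned that the furan ring should help C6 to carry developing positive charge. The forecaster concluded that C2-C6 should be somewhat more advanced than O3-C1. It pictured a central transition state, with both bonds still long. The forecaster also guessed a figure for the barrier and a length for each forming bond.

Turn now to the calculation, and take the geometry before anything else. The transition state here is the exo one, and the reacting atoms form a ring of five atoms. The path runs in one stage, and the saddle point has a single imaginary frequency of 428i cm-1. How long is the carbon-carbon contact there? You find C2-C6 measuring 2.25 Å at the transition state. The forecast of 2.20 Å for C2-C6 is 0.05 Å shorter than the calculated value and counts as a hit. And the contact to oxygen? The optimised structure has O3-C1 measuring 2.09 Å. The forecast of 2.25 Å for O3-C1 is 0.16 Å longer than the calculated value. For comparison, you can look at the other end of the path, with C2-C6 measuring 1.55 Å at the product end of the path and O3-C1 measuring 1.42 Å.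

How is the motion along the imaginary mode shared out? C2-C6 makes up 52% of the stretching of the two forming bonds in the imaginary mode, and O3-C1 makes up 48% of the stretching of the two forming bonds in the imaginary mode.

Lengths are one measure, and electron sharing is another. The bond orders are of Wiberg's kind, in the IAO basis, at B3LYP-D3(BJ)/def2-SVP. The two new bonds stand at C2-C6 with a bond order of 0.36 at the transition state and O3-C1 with a bond order of 0.35. Inside the partners, you read C2-S5 with a bond order of 1.31, C6-C1 with a bond order of 1.42 and S5-O3 with a bond order of 1.11. How far has the step come at this point? The two forming bonds have made 37% of their change in bond order on average. The blind forecast that the transition state would be central does not hold: the transition state is early.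

Next come the energies, and energies are given in electronic energy at ωB97X-D/def2-TZVP//B3LYP-D3(BJ)/def2-SVP in the gas phase, unless something else is named, and a barrier is counted from the complex of the two partners. Start with the frontier orbitals of the two partners: the gap from the HOMO of partner A to the LUMO of partner B at B3LYP-D3(BJ)/def2-SVP, 6.1 eV, is larger than the gap from the HOMO of partner B to the LUMO of partner A at B3LYP-D3(BJ)/def2-SVP, 4.0 eV. What does it cost to bend the two molecules into their saddle-point shapes? The electronic distortion energy of partner B at B3LYP-D3(BJ)/def2-SVP in the gas phase, 8.6 kcal/mol, is smaller than that of partner A, 14.8 kcal/mol. Against those costs stands an electronic interaction energy of -16.2 kcal/mol between the two distorted partners at the transition state at B3LYP-D3(BJ)/def2-SVP in the gas phase.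

What does a surrounding medium do? Going from the gas phase to the SMD (solvation model based on density) continuum model of toluene at B3LYP-D3(BJ)/def2-SVP, in electronic energy, raises the barrier, counted from the separated molecules, by 2.4 kcal/mol. And for the other medium, going from the gas phase to the SMD (solvation model based on density) continuum model of acetonitrile at B3LYP-D3(BJ)/def2-SVP, in electronic energy, raises the barrier, counted from the separated molecules, by 3.2 kcal/mol.

Where does the path end? The two minima are separated by a reaction energy of -26.1 kcal/mol in electronic energy between the minima at the two ends of the path at ωB97X-D/def2-TZVP//B3LYP-D3(BJ)/def2-SVP in the gas phase.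

That leaves the question you started with: how high is the barrier? Keeping the structures of the saddle point and of the minima on both sides as B3LYP-D3(BJ)/def2-SVP gave them, the barrier in electronic energy above the complex of the two partners in the gas phase is 18.7 kcal/mol at B3LYP-D3(BJ)/def2-SVP, 25.4 kcal/mol at M06-2X/def2-TZVP, 17.5 kcal/mol at PBE0-D3(BJ)/def2-SVP, 21.8 kcal/mol at PBE0-D3(BJ)/def2-TZVP and 26.9 kcal/mol at ωB97X-D/def2-TZVP. The blind forecast of 18.0 kcal/mol for the barrier in electronic energy above the complex of the two partners at ωB97X-D/def2-TZVP//B3LYP-D3(BJ)/def2-SVP in the gas phase lies 8.9 kcal/mol under the calculated value.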